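`[H]/[N:5]=[CH:9]/N.[H]/N=C\N(C)C[CH3:1]`

Begin with the ring of four reacting atoms at the saddle point, C9, N5, H1 and C1, and read it from the reaction as drawn: `[H]/[N:5]=[CH:9]/N.[H]/N=C\N(C)C[CH3:1]>>[H]/N=C\N(C)C[CH2:1][CH:9](N)[NH2:5]`. The class of this step gathers steps that start from two molecules, drawn from a public data set and recomputed at one level, in each of which, as here, a carbon-carbon bond forms, a hydrogen-nitrogen bond forms, a carbon-hydrogen bond breaks and a carbon-nitrogen double bond becomes a single bond. The sorting looks at the changing bonds and at which of them share an atom, at nothing beyond in the molecules; the members hold up to 10 non-hydrogen atoms. What do you have on the left of the arrow? One molecule is small, with a single carbon, C9. C9 carries one hydrogen and an amino group, and a double bond joins it to N5, which bears one hydrogen. The other molecule has a tertiary nitrogen carrying a methyl group, an ethyl group and a one-hydrogen carbon, and that carbon is double-bonded to a nitrogen with a hydrogen of its own. Where is the reacting carbon? C1 is the end carbon of the ethyl group, a methyl carbon, and H1 is one of its three hydrogens. Now you can name the changes. C1-H1 breaks and N5-H1 forms. In the same step C9-C1 forms, and C9-N5 drops to a single bond. What is new in the product? The ethyl group has become a chain of two methylene carbons, with C1 bound to C9. C9 now bears one hydrogen and two amino groups, and N5, holding H1, is one of them. The two barriers are taken from the separated molecules; one level serves throughout, B3LYP-D3(BJ)/def2-SVP in the gas phase, for geometries and harmonic frequencies too; in this class two molecules meet at the saddle point. To the electronic barrier is added the change in zero-point energy, the energy that a molecule's vibrations keep even at absolute zero. This step's barrier: 65.2 kcal/mol in electronic energy, 64.8 kcal/mol with zero-point energy; the correction is -0.4 kcal/mol. 75 steps counted for the class: a median correction of -1.8 kcal/mol, four in five between -2.5 kcal/mol and -0.5 kcal/mol; this step's correction lies over that range. The rule to carry over: electronic barrier less 1.8 kcal/mol gives the barrier with zero-point energy, within 1.3 kcal/mol for at least four in five counted steps. Here: 65.2 kcal/mol less 1.8 kcal/mol leaves 63.4 kcal/mol, against 64.8 kcal/mol computed: 1.4 kcal/mol apart, outside the margin.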